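The question is how high the barrier of the step `F/[C:1]([CH:5]=[CH2:2])=[CH:6]\COC/[CH:8]=[CH:9]/Cl>>F[C:1]1=[CH:5][CH2:2][C@H:9](Cl)[C@H:8]2COC[C@@H:6]12` stands and what its transition state looks like.

A forecaster began with the structures, the bonds that change, the level and the medium, and saw no number of the calculation. The step drawn here, read from left to right, is an intramolecular Diels-Alder reaction.

The drawing gives the parts. The diene runs through C2, C5, C1 and C6, with a fluorine on C1. The alkene C8-C9 carries a chlorine on C9. A tether of a methylene group, an oxygen and a second methylene group links C6 to C8. C2-C9 and C6-C8 form, C5-C1 rises to a double bond, and C2-C5, C1-C6 and C9-C8 drop to single bonds. The product is a six-membered carbocycle fused to a five-membered ring that holds the oxygen.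

The forecaster reasoned that the tether would hold C6 and C8 close, so C6-C8 should be the shorter of the two new bonds at the transition state. It thought that the chlorine would weaken the willingness of C9 to accept the diene end, so C2-C9 should stay the longer. The forecaster judged that the fluorine would perturb the diene only mildly. It judged that the alkene would lack real activation, so no strong polarisation should lower the barrier. The forecaster expected an unactivated barrier on these structures. The forecaster concluded that the transition state should lie near the middle of the path, with one bond partly made and the other clearly developing.

Now to the calculation, which locates a cis transition state with a single imaginary frequency of 502i cm-1. The path runs in one stage, and along the path C2-C9 and C6-C8 change together.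

Start with the bond to the chlorine-bearing carbon: the optimised structure has C2-C9 measuring 2.26 Å at the transition state. The forecast of 2.40 Å for C2-C9 was 0.14 Å too long, which counts as a hit.

At the tether end, the same structure has C6-C8 measuring 2.24 Å. The forecast of 2.15 Å for C6-C8 was 0.09 Å too short, which counts as a hit.

For scale, the finished ring has C2-C9 measuring 1.52 Å at the product end of the path and C6-C8 measuring 1.55 Å.

The energies come next. Here the level is ωB97X-D/def2-SVP//B3LYP-D3(BJ)/def2-SVP in the gas phase, energies are told in electronic energy and a barrier is measured from the minimum at the reactant end of the path, save where something else is named. The climb to the saddle point comes out as a barrier of 25.8 kcal/mol in electronic energy above the minimum at the reactant end of the path at ωB97X-D/def2-SVP//B3LYP-D3(BJ)/def2-SVP in the gas phase. The blind forecast of 25.0 kcal/mol for the barrier in electronic energy above the minimum at the reactant end of the path at ωB97X-D/def2-SVP//B3LYP-D3(BJ)/def2-SVP in the gas phase was 0.8 kcal/mol too low, which counts as a hit. The step as a whole comes with a -49.7 kcal/mol reaction energy in electronic energy between the minima at the two ends of the path at ωB97X-D/def2-SVP//B3LYP-D3(BJ)/def2-SVP in the gas phase.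

That leaves the position of the saddle point on the path. Charges are IAO charges and bond orders are Wiberg bond orders in the IAO basis, at B3LYP-D3(BJ)/def2-SVP. The two new bonds carry a C2-C9 bond order of 0.35 at the transition state and a C6-C8 bond order of 0.33. Along the diene unit the calculation has a C5-C1 bond order of 1.34, a C2-C5 bond order of 1.52 and a C1-C6 bond order of 1.43, and the alkene has a C9-C8 bond order of 1.50. C2-C9 has made 35% of its change in bond order, and C6-C8 has made 34% of its change in bond order. C2-C9 and C6-C8 are about equally far along at the transition state. The two forming bonds have made 35% of their change in bond order on average at the transition state. The blind forecast that the transition state would be central does not hold: the transition state is early.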